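`C/[CH:5]=[CH:7]/[CH:8]=[CH:6]/Cl.Clc1ccccc1[CH:4]=[O:3]`

What does replacing the difluoromethyl group on C4 of the aldehyde by a 2-chlorophenyl group do to the barrier and the transition state of its ring closure with a chlorinated diene?

Both reactions use the same diene, `C/[CH:5]=[CH:7]/[CH:8]=[CH:6]/Cl`, with a methyl group on C5 and a chlorine on C6. Both use an aldehyde carbonyl, C4 doubly bonded to O3, and both join the partners in the same way, as drawn for the 2-chlorophenyl member: `C/[CH:5]=[CH:7]/[CH:8]=[CH:6]/Cl.Clc1ccccc1[CH:4]=[O:3]>>C[C@H:5]1[CH:7]=[CH:8][C@@H:6](Cl)[C@H:4](c2ccccc2Cl)[O:3]1`. Two bonds form, C6-C4 and C5-O3, and the product holds a ring of six atoms, one of them oxygen. In that ring C8-C7 rises to a double bond, while C6-C8, C7-C5 and C4-O3 each drop to a single bond. The reacting atoms form a ring of six atoms at each transition state, and each transition state is exo.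

One thing differs, the group on C4: `[O:3]=[CH:4]C(F)F` carries difluoromethyl and `[O:3]=[CH:4]c1ccccc1Cl` carries 2-chlorophenyl. That group sits directly on an atom that gains a bond, and O3, the atom bonded to C4, gains the other one. Two questions are open. Does the barrier change with the group, and in which direction? And what happens to each new bond at the transition state?

Energies are given in electronic energy at ωB97M-V/def2-TZVP//B3LYP-D3(BJ)/def2-SVP in the gas phase and a barrier is counted from the separated molecules, unless something else is named. On the barrier itself, going from the difluoromethyl member to the 2-chlorophenyl member raises the barrier in electronic energy above the separated molecules at ωB97M-V/def2-TZVP//B3LYP-D3(BJ)/def2-SVP in the gas phase by 4.7 kcal/mol, from 19.4 kcal/mol to 24.1 kcal/mol. For the same two transition states, the barrier in electronic energy above the separated molecules at B3LYP-D3(BJ)/def2-SVP in the gas phase for the difluoromethyl member, 12.2 kcal/mol, is lower than that for the 2-chlorophenyl member, 18.6 kcal/mol.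

The bond to ask about next is the one at the changed atom, C6-C4, which links the chlorine-bearing end of the diene to C4. C6-C4 at the transition state of the 2-chlorophenyl member, 2.13 Å, is longer than that bond at the transition state of the difluoromethyl member, 2.09 Å. The bond orders are of Wiberg's kind, in the IAO basis, at B3LYP-D3(BJ)/def2-SVP. How far has this bond come on that measure? The share of its change in bond order that C6-C4 has made at the transition state of the difluoromethyl member, 43%, and that at the transition state of the 2-chlorophenyl member, 43%, are about the same.

The other new bond closes at O3, on the diene end that bears the methyl group. What are its length and its progress? C5-O3 at the transition state of the 2-chlorophenyl member, 1.92 Å, is shorter than that bond at the transition state of the difluoromethyl member, 2.05 Å. The share of its change in bond order that C5-O3 has made at the transition state of the difluoromethyl member, 34%, is smaller than that at the transition state of the 2-chlorophenyl member, 44%. Within the 2-chlorophenyl member the two new bonds can be set against each other: C5-O3 and C6-C4 are about equally far along at the transition state of the 2-chlorophenyl member.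

Where does each transition state stand on its path? The transition state of the difluoromethyl member is early, and the transition state of the 2-chlorophenyl member is central.

At the end of the step stand the two products, `C[C@@H]1C=C[C@H](Cl)[C@@H](C(F)F)O1` and `C[C@H]1C=C[C@@H](Cl)[C@H](c2ccccc2Cl)O1`. For these, the reaction energy in electronic energy between the separate, relaxed molecules of the two sides at ωB97M-V/def2-TZVP//B3LYP-D3(BJ)/def2-SVP in the gas phase for the difluoromethyl member, -32.3 kcal/mol, is lower than that for the 2-chlorophenyl member, -25.8 kcal/mol.

And the C5-O3 distance at the transition state, does it go with the barrier in this pair?

In this pair the lower barrier in electronic energy above the separated molecules at ωB97M-V/def2-TZVP//B3LYP-D3(BJ)/def2-SVP in the gas phase goes with the longer C5-O3 distance at the transition state.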